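`Cl/[CH:3]=[CH:7]/[CH:1]=[CH2:9].Fc1c(F)c(F)c(C[CH:8]=[O:2])c(F)c1F`

Six atoms make up the ring in which the bonds change: C9, C1, C7 and C3 of the chlorinated diene, and C8 and O2 of the aldehyde. The reaction as drawn is `Cl/[CH:3]=[CH:7]/[CH:1]=[CH2:9].Fc1c(F)c(F)c(C[CH:8]=[O:2])c(F)c1F>>Fc1c(F)c(F)c(C[C@@H:8]2[CH2:9][CH:1]=[CH:7][C@H:3](Cl)[O:2]2)c(F)c1F`. As drawn, from left to right, this step is a hetero-Diels-Alder reaction of a diene with a heterodienophile. Two bonds form, C9-C8 and C3-O2. C8-O2 drops to a single bond, C9-C1 and C7-C3 each drop to a single bond, and C1-C7 rises to a double bond. The chlorine stays on C3, and the fluorinated benzyl group stays on C8. In the calculation, the transition state has the endo shape.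

How high is the barrier of this step? From which starting point is that height counted? How far does the number move when the same structures are given their energies by another method, and what happens when a continuum medium surrounds them?

Unless the sentence names something else, read every energy as electronic energy at ωB97M-V/def2-TZVP on geometries from B3LYP-D3(BJ)/def2-SVP in the gas phase and every barrier as measured from the separated molecules. For the saddle point of this step, the calculation gives a barrier of 22.6 kcal/mol above the separated molecules, in electronic energy at ωB97M-V/def2-TZVP//B3LYP-D3(BJ)/def2-SVP in the gas phase.

The two partners also form a complex, and this minimum at the reactant end of the path is a starting point of its own. The same saddle point then carries a barrier of 28.1 kcal/mol above the complex of the two partners, in electronic energy at ωB97M-V/def2-TZVP//B3LYP-D3(BJ)/def2-SVP in the gas phase. The gap between the two zeros has a second reading, at the level of the geometries. Counted from the complex of the two partners the barrier in electronic energy at B3LYP-D3(BJ)/def2-SVP in the gas phase is 8.9 kcal/mol higher than counted from the separated molecules. The depth of the complex is no sharp number here: in a double-zeta basis close partners borrow each other's basis functions, and that lowers both the complex and the transition state by a few kcal/mol against the separated molecules.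

Now the structures stay fixed, and only the method behind their energies changes. With the saddle point and the minima on both sides kept as optimised at B3LYP-D3(BJ)/def2-SVP, the barrier in electronic energy above the separated molecules in the gas phase comes to 15.8 kcal/mol at B3LYP-D3(BJ)/def2-SVP, 28.2 kcal/mol at B3LYP/6-31G(d), 21.2 kcal/mol at B3LYP-D3(BJ)/def2-TZVP, 23.1 kcal/mol at M06-2X/def2-TZVP and 22.6 kcal/mol at ωB97M-V/def2-TZVP. Each of these values can also be read as a shift, taking the levels one at a time. With B3LYP-D3(BJ)/def2-SVP as the reference, B3LYP/6-31G(d)//B3LYP-D3(BJ)/def2-SVP gives a barrier, counted from the separated molecules, that is 12.4 kcal/mol higher, in electronic energy in the gas phase. Next, with B3LYP-D3(BJ)/def2-SVP as the reference, B3LYP-D3(BJ)/def2-TZVP//B3LYP-D3(BJ)/def2-SVP gives a barrier, counted from the separated molecules, that is 5.4 kcal/mol higher, in electronic energy in the gas phase. Then, with B3LYP-D3(BJ)/def2-SVP as the reference, M06-2X/def2-TZVP//B3LYP-D3(BJ)/def2-SVP gives a barrier, counted from the separated molecules, that is 7.3 kcal/mol higher, in electronic energy in the gas phase.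

The medium comes at the end of this survey, beginning with acetonitrile in its two continuum descriptions. At B3LYP-D3(BJ)/def2-SVP, in electronic energy, a conductor-like polarizable continuum model of acetonitrile in place of the gas phase raises the barrier, counted from the separated molecules, by 1.4 kcal/mol, and at B3LYP-D3(BJ)/def2-SVP, in electronic energy, the SMD (solvation model based on density) continuum model of acetonitrile in place of the gas phase raises the barrier, counted from the separated molecules, by 1.3 kcal/mol. Toluene is the second solvent treated in the same two ways. At B3LYP-D3(BJ)/def2-SVP, in electronic energy, the SMD (solvation model based on density) continuum model of toluene in place of the gas phase raises the barrier, counted from the separated molecules, by 1.2 kcal/mol, and at B3LYP-D3(BJ)/def2-SVP, in electronic energy, a conductor-like polarizable continuum model of toluene in place of the gas phase moves the barrier, counted from the separated molecules, by 0.8 kcal/mol: the two values count as about the same.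

Where does the step lead once both new bonds stand?

The step shows a -21.8 kcal/mol reaction energy between the minima at the two ends of the path, in electronic energy at ωB97M-V/def2-TZVP//B3LYP-D3(BJ)/def2-SVP in the gas phase. The same path shows a -20.4 kcal/mol reaction energy between the minima at the two ends of the path, in electronic energy at B3LYP-D3(BJ)/def2-SVP in the gas phase.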